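Which groups sit on the reacting atoms of `C[CH2:8][OH:5].COc1ccccc1[C:3](C(F)(F)F)=[O:9]>>C[CH:8]=[O:5].COc1ccccc1[C@@H:3](C(F)(F)F)[OH:9]`? C8 carries a methyl group, O5, H8 and one other hydrogen, and O5 carries H5. C3 carries the trifluoromethyl group, a benzene ring with a methoxy group on the neighbouring ring carbon, and a double bond to O9.

As drawn, from left to right, this step is an uncatalysed transfer of two hydrogens from an alcohol to a carbonyl group.

Which bonds must change? H8 passes from C8 to C3, and H5 passes from O5 to O9. So two bonds break, H8-C8 and O5-H5, and two form, H8-C3 and H5-O9. C8-O5 rises to a double bond, and C3-O9 drops to a single bond.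

On which structures do the energies of this step rest? Here the level is B3LYP-D3(BJ)/def2-SVP in the gas phase, energies are told in electronic energy and a barrier is measured from the separated molecules, save where something else is named. The saddle point and the minima on both sides were optimised at B3LYP-D3(BJ)/def2-SVP in gas phase, and each other level named below is a single point on those geometries.

What does going from the geometry's own level to another do to the barrier? Three levels keep the basis set of the geometry's own level. For the first of them, set against B3LYP-D3(BJ)/def2-SVP, B3LYP/def2-SVP//B3LYP-D3(BJ)/def2-SVP raises the barrier, counted from the separated molecules, by 7.2 kcal/mol; both barriers are in electronic energy in the gas phase. For the second, set against B3LYP-D3(BJ)/def2-SVP, PBE0-D3(BJ)/def2-SVP//B3LYP-D3(BJ)/def2-SVP lowers the barrier, counted from the separated molecules, by 2.4 kcal/mol; both barriers are in electronic energy in the gas phase. For the third, set against B3LYP-D3(BJ)/def2-SVP, ωB97X-D/def2-SVP//B3LYP-D3(BJ)/def2-SVP raises the barrier, counted from the separated molecules, by 2.9 kcal/mol; both barriers are in electronic energy in the gas phase. The remaining two levels share a different basis set. On the first of these, set against B3LYP-D3(BJ)/def2-SVP, ωB97X-D/6-311+G(d,p)//B3LYP-D3(BJ)/def2-SVP raises the barrier, counted from the separated molecules, by 7.8 kcal/mol; both barriers are in electronic energy in the gas phase. On the second, set against B3LYP-D3(BJ)/def2-SVP, M06-2X/6-311+G(d,p)//B3LYP-D3(BJ)/def2-SVP raises the barrier, counted from the separated molecules, by 7.4 kcal/mol; both barriers are in electronic energy in the gas phase.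

How high is the barrier at each level, taken in the same order? For this saddle point the calculation gives a barrier of 15.4 kcal/mol at B3LYP-D3(BJ)/def2-SVP in the gas phase, in electronic energy, above the separated molecules. Next comes a barrier of 22.6 kcal/mol at B3LYP/def2-SVP//B3LYP-D3(BJ)/def2-SVP in the gas phase, in electronic energy, above the separated molecules. Then stands a barrier of 13.0 kcal/mol at PBE0-D3(BJ)/def2-SVP//B3LYP-D3(BJ)/def2-SVP in the gas phase, in electronic energy, above the separated molecules. After it comes a barrier of 18.3 kcal/mol at ωB97X-D/def2-SVP//B3LYP-D3(BJ)/def2-SVP in the gas phase, in electronic energy, above the separated molecules. Of the two levels on the other basis set, one brings a barrier of 23.2 kcal/mol at ωB97X-D/6-311+G(d,p)//B3LYP-D3(BJ)/def2-SVP in the gas phase, in electronic energy, above the separated molecules. The other brings a barrier of 22.8 kcal/mol at M06-2X/6-311+G(d,p)//B3LYP-D3(BJ)/def2-SVP in the gas phase, in electronic energy, above the separated molecules.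

What energy separates the two sides of the drawing? The sequence opens with a reaction energy of -6.6 kcal/mol at B3LYP-D3(BJ)/def2-SVP in the gas phase, in electronic energy, between the separate, relaxed molecules of the two sides. Next stands a reaction energy of -5.7 kcal/mol at B3LYP/def2-SVP//B3LYP-D3(BJ)/def2-SVP in the gas phase, in electronic energy, between the separate, relaxed molecules of the two sides. Then come a reaction energy of -7.0 kcal/mol at PBE0-D3(BJ)/def2-SVP//B3LYP-D3(BJ)/def2-SVP in the gas phase, in electronic energy, between the separate, relaxed molecules of the two sides and a reaction energy of -7.6 kcal/mol at ωB97X-D/def2-SVP//B3LYP-D3(BJ)/def2-SVP in the gas phase, in electronic energy, between the separate, relaxed molecules of the two sides. The two levels on the other basis set close it with a reaction energy of -7.6 kcal/mol at ωB97X-D/6-311+G(d,p)//B3LYP-D3(BJ)/def2-SVP in the gas phase, in electronic energy, between the separate, relaxed molecules of the two sides and a reaction energy of -7.8 kcal/mol at M06-2X/6-311+G(d,p)//B3LYP-D3(BJ)/def2-SVP in the gas phase, in electronic energy, between the separate, relaxed molecules of the two sides.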